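`[Pd:5]([Br:3])([C@@H:1](C(OC)=O)[CH2:6]c1c(nc(nc1-c1ccncc1)N)O)<-[P:4](C1CCCCC1)(C1CCCCC1)c1c(cccc1)-c1c(OC)cccc1OC`

The organic partner is a short chain of C1 and C6, bound to Pd5 through C1. C1 also carries a methyl ester, and C6 carries a pyrimidine ring. On that ring, the carbon bonded to C6 is flanked by a carbon bearing a hydroxyl and a carbon bearing a pyridine ring, attached opposite the pyridine nitrogen. An amino group sits on the ring carbon between the two pyrimidine nitrogens. The step, from start to end, is drawn here:

`[Pd:5]([Br:3])([C@@H:1](C(OC)=O)[CH2:6]c1c(nc(nc1-c1ccncc1)N)O)<-[P:4](C1CCCCC1)(C1CCCCC1)c1c(cccc1)-c1c(OC)cccc1OC>>[PdH:5]<-1(<-[P:4](C2CCCCC2)(c2ccccc2-c2c(cccc2OC)OC)C2CCCCC2)([Br:3])<-[CH:6](c2c(O)nc(nc2-c2ccncc2)N)=[CH:1]1C(OC)=O`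

What happens here is the loss of a beta hydrogen from a palladium alkyl to the metal. Arrows mark atoms through which ligands lend electrons to the metal, and neighbouring carbons with arrows are held side-on as one unit. The source of both energies and geometries is the neural network potential OrbMol v2. The ligands of Pd5 at the start include a dimethoxybiphenylyl dicyclohexylphosphine and bromide. At the start H6 and C6 are held by Pd5 in an agostic contact that is not drawn. By the drawing, Pd5-H6 forms, and C6-H6 breaks; C6 joins Pd5 as part of the bound alkene. At the start C1 stands across Pd5 from P4, at the end the former H6 from Br3, and no rearranged form was computed. The bound alkene ends with its two groups on opposite sides of the double bond.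

The forecaster had the drawing, the type of step and a note on the start, and no number to work from. It reasoned that much of the cost of bringing the hydrogen to the metal had already been paid at the start, leaving only a small barrier for the further stretching of a weakened bond. The electron-poor ester on C1 struck it as a slight handicap, as it made that carbon a stronger-bound, less donating alkyl that gave up its metal-carbon bond less willingly. The pyrimidine on C6 looked helpful, as the developing double bond could conjugate with it and with the ester. The electron-rich, bulky phosphine, it judged, supported the rising hydride character, although its crowding favoured the side-on alkene less than a small ligand would. It took any weak contacts from the hydroxyl and the ring nitrogens to be present on both sides and largely to cancel. It placed the end a little uphill, with the lost metal-alkyl bond only partly repaid by the alkene's hold and conjugation, and it pictured a late saddle point with the metal-hydrogen bond nearly formed and the carbon-hydrogen bond largely broken.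

OrbMol v2 aims to copy ωB97M-V/def2-TZVPD; a small network taught at that level on like steps corrected the electronic energies. Electronic energies include no zero-point energy, and a hydrogen moves in this step. Counting starts at the starting minimum, in gas-phase electronic energy. The calculation finds a climb of 4.4 kcal/mol to the saddle point. The barrier comes from one initial conformer. For the barrier the guess came to 5.5 kcal/mol, 1.1 kcal/mol too high. The step ends 1.3 kcal/mol above its start. On end minus start the forecaster named 3.0 kcal/mol, which is 1.7 kcal/mol too high.

Now the geometry of the moving hydrogen. At the transition state Pd5-H6 is 1.53 Å, in the second minimum 1.52 Å. The guess for Pd5-H6 at the transition state, 1.58 Å, proved 0.05 Å too long. C6-H6 runs from 1.19 Å in the first minimum to 1.67 Å in the transition structure. On C6-H6 in the transition state the forecaster gave 1.47 Å, which is 0.20 Å too short.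

The remaining contacts complete the picture. Pd5-C6 is 2.33 Å in the first minimum and 2.24 Å in the transition state. Pd5-C1 passes from 2.03 Å in the first minimum to 2.15 Å at the transition state and to 2.34 Å in the second minimum. Pd5-P4 runs from 2.43 Å in the first minimum to 2.37 Å at the saddle point and to 2.30 Å in the second minimum. Pd5-Br3 is 2.45 Å in the first minimum, 2.51 Å in the transition structure and 2.57 Å in the second minimum. At the saddle point C1-C6 measures 1.41 Å; it is 1.49 Å in the first minimum and 1.36 Å in the second minimum.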